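Which bonds have to change in `O=[C:4]1[CH2:8][C:1](Br)=[C:7](C(F)(F)F)[CH2:9][O:2]1>>O=[C:4]=[O:2].FC(F)(F)[C:7]([C:1](Br)=[CH2:8])=[CH2:9]`? Two bonds must break: C8-C4 and C9-O2. Read the labels around the ring: C4 carries the carbonyl oxygen and is joined to O2 and to the methylene carbon C8; C8 is joined to C1, which bears the bromine; C1 is double-bonded to C7, which bears the trifluoromethyl group; C7 is joined to the methylene carbon C9, and C9 is bonded to O2, which completes a ring of six atoms. On the way to the products, O2-C4 rises to a double bond, and C4 ends up in carbon dioxide, `O=C=O`. C8-C1 rises to a double bond, C7-C9 rises to a double bond, and C1-C7 drops to a single bond, which leaves the chain C8, C1, C7, C9 as the diene `C=C(Br)C(=C)C(F)(F)F`. As drawn, from left to right, this step is a retro-hetero-Diels-Alder loss of carbon dioxide from a 3,6-dihydro-2-pyranone to a diene.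

The drawing alone says nothing about energy. What has to be known? How high does the saddle point between the two sides stand, how do the two sides lie against each other, and how much does either number depend on the level used? The saddle point and the minima on both sides were optimised at B3LYP-D3(BJ)/def2-SVP; every other level below is a single point on those geometries.

Barriers are counted from the reactant at its lowest located minimum; unless something else is named they are given in electronic energy, in the gas phase, at B3LYP-D3(BJ)/def2-SVP. So how high is the saddle point? The climb comes out as a barrier of 40.3 kcal/mol in electronic energy above the reactant at its lowest located minimum at B3LYP-D3(BJ)/def2-SVP in the gas phase. And the balance between the two sides? Here the calculation has a reaction energy in electronic energy between the separate, relaxed molecules of the two sides at B3LYP-D3(BJ)/def2-SVP in the gas phase that comes to 0.5 kcal/mol.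

A careful reader does not stop at one level. What does ωB97M-V/def2-TZVP give as a single point on those geometries? For the saddle point the single points yield a barrier of 45.3 kcal/mol in electronic energy above the reactant at its lowest located minimum at ωB97M-V/def2-TZVP//B3LYP-D3(BJ)/def2-SVP in the gas phase. How large is the shift against the geometry's own level? In electronic energy in the gas phase, the change from B3LYP-D3(BJ)/def2-SVP to ωB97M-V/def2-TZVP//B3LYP-D3(BJ)/def2-SVP raises the barrier, counted from the reactant at its lowest located minimum, by 5.0 kcal/mol. For the two sides the single points yield a reaction energy in electronic energy between the separate, relaxed molecules of the two sides at ωB97M-V/def2-TZVP//B3LYP-D3(BJ)/def2-SVP in the gas phase that comes to -0.8 kcal/mol.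

A second single-point level remains, and the same questions stand. For the saddle point the computed value is a barrier of 44.9 kcal/mol in electronic energy above the reactant at its lowest located minimum at ωB97X-D/def2-TZVP//B3LYP-D3(BJ)/def2-SVP in the gas phase. Between the two sides comes a reaction energy in electronic energy between the separate, relaxed molecules of the two sides at ωB97X-D/def2-TZVP//B3LYP-D3(BJ)/def2-SVP in the gas phase that comes to -2.0 kcal/mol. And the shift against the geometry's own level? In electronic energy in the gas phase, the change from B3LYP-D3(BJ)/def2-SVP to ωB97X-D/def2-TZVP//B3LYP-D3(BJ)/def2-SVP raises the barrier, counted from the reactant at its lowest located minimum, by 4.7 kcal/mol.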